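Exam question: what does the step `Oc1ccc(/[C:5](=[CH:9]/[CH:4]=[CH2:8])[CH:7]=[CH2:1])cc1>>Oc1ccc([C:5]2=[CH:7][CH2:1][CH2:8][CH:4]=[CH:9]2)cc1` do to its bonds, and how high is its barrier?

C5 carries the para-hydroxyphenyl group, and it is the one carbon of the chain with a substituent other than hydrogen. Its neighbours C7 and C9 each carry one hydrogen, as does C4, next to C9, while C1 and C8 are the two methylene ends. The open chain runs C1, C7, C5, C9, C4, C8, with double bonds at C7-C1, C9-C5 and C8-C4 and single bonds at C5-C7 and C4-C9, so the reactant is a conjugated triene with the aryl group on an inner carbon. Across the double bond C9-C5, the carbons C4 and C7 are drawn cis to each other, and the aryl group stands trans to C4.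

The answer to the first half of the question comes from comparing the two drawn ends of the step. In the product, C8-C1 forms, and this new bond joins the two methylene ends, so a six-membered ring closes. No bond breaks. C7-C1, C9-C5 and C8-C4 each drop to a single bond, while C4-C9 and C5-C7 each rise to a double bond. Three double bonds enter the step and two leave it, and the new single bond takes up the remaining pair of electrons. No hydrogen moves and no atom enters or leaves, so the step is an isomerisation, and the product `Oc1ccc([C:5]2=[CH:7][CH2:1][CH2:8][CH:4]=[CH:9]2)cc1` is a cyclohexadiene. Its two ring double bonds flank the single bond C9-C5, the aryl group stays on C5, and C1 and C8 are now adjacent methylene groups of the ring. The hydroxyl group and the aryl ring stand outside the bonds that change.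

How high is the barrier to this ring closure?

Energies are electronic, at B3LYP-D3(BJ)/def2-SVP; the barrier is counted from the minimum at the reactant end of the path; each number in a solvent rests on single points at the gas-phase geometries and is set against the gas phase; 0.5 kcal/mol or less counts as about the same.

For the closure of the triene, the calculation finds a barrier of 19.6 kcal/mol in the gas phase.

The conductor-like model lowers the barrier by 0.3 kcal/mol in acetonitrile and lowers it by 0.2 kcal/mol in toluene: both count as about the same as in the gas phase.

SMD lowers the barrier by 0.9 kcal/mol in acetonitrile and lowers it by 0.6 kcal/mol in toluene.

For acetonitrile SMD leaves the barrier 0.6 kcal/mol below the conductor-like model's, the larger of the two gaps between the models.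

The charges are IAO charges.

The labelled atoms are the chain carbons C1, C7, C5, C9, C4 and C8, and the bonds that change at them are C8-C1, which forms, C7-C1, C9-C5 and C8-C4, which drop to single bonds, and C4-C9 and C5-C7, which rise to double bonds.

At the transition state the labelled atoms bear about as much charge, signs aside, as at the reactant end of the path.

In every 100 steps computed alike whose labelled atoms bear about as much charge, signs aside, at the transition state, acetonitrile in the conductor-like model lowers the barrier in 51, raises it in 16 and leaves it about the same in 33: this step belongs to the 33 with about the same barrier; in SMD acetonitrile lowers this step's barrier.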